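What can be trusted before any calculation is the drawing itself, so the sceptic begins there. The azide `COC(=O)[N:6]=[N+:4]=[N-:5]` carries an ester group on N6, N4 stands in the middle of the chain, and N5 at the other end carries no group at all. The alkyne `Fc1ccccc1[C:8]#[CH:2]` has two carbons of quite different dress: C8 bears the ortho-fluorophenyl ring, and C2 bears a hydrogen. Each partner therefore has one substituted end and one bare end. Both paths start from the same two molecules, and the two ends of the azide chain have to meet the two alkyne carbons in one of two ways.

Which atoms meet which? One way is `COC(=O)[N:6]=[N+:4]=[N-:5].Fc1ccccc1[C:8]#[CH:2]>>COC(=O)[n:6]1[n:4][n:5][cH:2][c:8]1-c1ccccc1F`: N6-C8 forms and N5-C2 forms, and this is the substituted carbon at substituted nitrogen path. The other way is `COC(=O)[N:6]=[N+:4]=[N-:5].Fc1ccccc1[C:8]#[CH:2]>>COC(=O)[n:6]1[n:4][n:5][c:8](-c2ccccc2F)[cH:2]1`: N6-C2 forms and N5-C8 forms, and this is the substituted carbon at terminal nitrogen path. Each product, `COC(=O)n1nncc1-c1ccccc1F` or `COC(=O)n1cc(-c2ccccc2F)nn1`, is a five-membered ring holding three nitrogens and two carbons. The drawings fix these bonds and leave everything else open: how far the bonds have come at the saddle point, and how high that saddle point lies.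

What should one expect from the drawings alone? The forecaster reasoned that the ester group would make the azide poor in electrons and, mistakenly, that its low-lying empty orbital would be concentrated on N6, though in an azide that orbital is larger on the terminal nitrogen, here N5. It reasoned that the filled orbital of the alkyne would have its larger lobe on C2. The forecaster argued that the best orbital match should therefore join N6 to C2 and N5 to C8. The forecaster argued that the aryl ring and the ester group would get in each other's way on adjacent ring atoms. The forecaster expected that the substituted carbon at terminal nitrogen path would have the lower barrier.

Energies are given in electronic energy at ωB97M-V/def2-TZVP//B3LYP-D3(BJ)/def2-SVP in the gas phase and a barrier is counted from the separated molecules, unless something else is named. On the barriers, the blind forecast that the substituted carbon at terminal nitrogen path would have the lower barrier does not hold: the barrier in electronic energy above the separated molecules at ωB97M-V/def2-TZVP//B3LYP-D3(BJ)/def2-SVP in the gas phase on the substituted carbon at terminal nitrogen path, 21.8 kcal/mol, and that on the substituted carbon at substituted nitrogen path, 21.2 kcal/mol, are about the same.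

What has to be known next is where the two new bonds stand at each saddle point. Do they close evenly? In the optimised structure, N5-C2 at the transition state of the substituted carbon at substituted nitrogen path, 2.06 Å, is shorter than N6-C8, 2.30 Å. Turning to the other orientation, N5-C8 at the transition state of the substituted carbon at terminal nitrogen path, 2.26 Å, is longer than N6-C2, 2.11 Å.

How far apart do the two barriers stand? The barrier in electronic energy above the separated molecules at ωB97M-V/def2-TZVP//B3LYP-D3(BJ)/def2-SVP in the gas phase of the substituted carbon at substituted nitrogen path and that of the substituted carbon at terminal nitrogen path lie 0.6 kcal/mol apart, which counts as about the same. The substituted carbon at substituted nitrogen path and the substituted carbon at terminal nitrogen path lie too close to name a winner.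

The question that remains is what differs between the two saddle points, and the next measure to bring is bond order. Bond orders are Wiberg bond orders in the IAO basis, at B3LYP-D3(BJ)/def2-SVP. How much of the change has been made by the time each saddle point is reached? The mean share of their change in bond order that the two forming bonds have made at the transition state of the substituted carbon at terminal nitrogen path, 23%, and that at the transition state of the substituted carbon at substituted nitrogen path, 23%, are about the same, and the transition state is early in both paths. Do the two forming bonds keep pace within each path? The synchronicity at the transition state of the substituted carbon at substituted nitrogen path, 0.79, is smaller than that at the transition state of the substituted carbon at terminal nitrogen path, 0.92. Bond by bond, at the transition state of the substituted carbon at terminal nitrogen path, N6-C2 and N5-C8 are about equally far along.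

The end points deserve a look too, each path having its own product. The reaction energy in electronic energy between the separate, relaxed molecules of the two sides at ωB97M-V/def2-TZVP//B3LYP-D3(BJ)/def2-SVP in the gas phase on the substituted carbon at substituted nitrogen path, -64.9 kcal/mol, is higher than that on the substituted carbon at terminal nitrogen path, -69.4 kcal/mol.

A sceptic also wants a second energy for the same structures, taken with the method that produced the geometries. The barrier in electronic energy above the separated molecules at B3LYP-D3(BJ)/def2-SVP in the gas phase on the substituted carbon at terminal nitrogen path, 15.2 kcal/mol, is higher than that on the substituted carbon at substituted nitrogen path, 13.8 kcal/mol.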